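Let us begin with what the board shows. The diene is `CO[C:8]1=[CH:1][CH:3]=[CH:5]C1`, a ring of five atoms, and its two termini are C8 and C5. C8 carries the methoxy group, while C5 carries just a hydrogen. The partner is `O=C[C:6](F)=[CH2:4]`. Its double bond runs between C6 and C4: C6 carries both the fluorine and the formyl group, and C4 is a bare methylene end.

Two new bonds must close, and we can pair the ends in two ways. In the ortho pairing C8-C6 forms and C5-C4 forms, as in `CO[C:8]1=[CH:1][CH:3]=[CH:5]C1.O=C[C:6](F)=[CH2:4]>>CO[C@:8]12C[C@H:5]([CH:3]=[CH:1]1)[CH2:4][C@:6]2(F)C=O`. In the meta pairing C8-C4 forms and C5-C6 forms, as in `CO[C:8]1=[CH:1][CH:3]=[CH:5]C1.O=C[C:6](F)=[CH2:4]>>CO[C@@:8]12C[C@@H:5]([CH:3]=[CH:1]1)[C@:6](F)(C=O)[CH2:4]2`. Either way C4-C6, C8-C1 and C3-C5 drop to single bonds, and C1-C3 rises to a double bond. Each pairing comes in an endo and an exo form. That gives us four paths: exo meta, endo ortho, endo meta and exo ortho. Every one of them has a transition state with a ring of six reacting atoms, and in every one the formyl group is s-cis to the reacting C4-C6 double bond.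

The forecaster reasoned that the methoxy group on C8 would push electron density to the far terminus C5. It reasoned that the formyl group on C6 would make C4 the electrophilic end of the dienophile. The forecaster argued that the ortho pairing of C5 with C4 and C8 with C6 would be the best match. The meta pairing was thought to be a mismatch. The forecaster thought that the fluorine was small and that endo should lie below exo within each pairing.

A word on our energies: barriers are counted from the separated molecules; unless something else is named they are given in electronic energy, in the gas phase, at ωB97M-V/def2-TZVP//B3LYP-D3(BJ)/def2-SVP. Now the four barriers. The blind forecast that the barriers would rise in the order the endo ortho path, the exo ortho path, the endo meta path and the exo meta path does not hold: in rising order of the barrier in electronic energy above the separated molecules at ωB97M-V/def2-TZVP//B3LYP-D3(BJ)/def2-SVP in the gas phase: the exo ortho path, 11.0 kcal/mol, and the endo ortho path, 11.1 kcal/mol, about the same; the exo meta path, 12.6 kcal/mol; the endo meta path, 13.9 kcal/mol.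

Take the two ortho paths side by side: the barrier in electronic energy above the separated molecules at ωB97M-V/def2-TZVP//B3LYP-D3(BJ)/def2-SVP in the gas phase of the exo ortho path and that of the endo ortho path lie 0.1 kcal/mol apart, which counts as about the same. The exo ortho path and the endo ortho path lie too close to name a winner.

Then the product side of all four paths. In rising order of the reaction energy in electronic energy between the separate, relaxed molecules of the two sides at ωB97M-V/def2-TZVP//B3LYP-D3(BJ)/def2-SVP in the gas phase: the exo meta path, -29.6 kcal/mol, and the exo ortho path, -29.6 kcal/mol, and the endo meta path, -28.9 kcal/mol, about the same; the endo ortho path, -27.4 kcal/mol.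

We turn to the saddle points, where the forming bonds can be set against each other. Start with the ortho pair: C8-C6 at the transition state of the endo ortho path, 2.77 Å, is longer than C5-C4, 1.99 Å, and C8-C6 at the transition state of the exo ortho path, 2.76 Å, is longer than C5-C4, 2.00 Å. The meta pair comes next: C8-C4 at the transition state of the endo meta path, 2.05 Å, is shorter than C5-C6, 2.33 Å, and C8-C4 at the transition state of the exo meta path, 2.04 Å, is shorter than C5-C6, 2.35 Å.

For how far a bond has come we need one definition: by bond order is meant the Wiberg bond order in the IAO basis, at B3LYP-D3(BJ)/def2-SVP. On that count, in the ortho pair, C5-C4 is further along than C8-C6 at the transition state of the endo ortho path, and C5-C4 is further along than C8-C6 at the transition state of the exo ortho path. The four paths stand side by side in synchronicity: in rising order of the synchronicity at the transition state: the endo ortho path, 0.38, and the exo ortho path, 0.41, about the same; the exo meta path, 0.76, and the endo meta path, 0.77, about the same. As to the position along the path, the transition state is early in all four paths.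

Now the two forming bonds taken as a pair. On average the two forming bonds stand at 32% of their change in bond order at the transition state of the endo ortho path, and on average the two forming bonds stand at 32% of their change in bond order at the transition state of the exo ortho path. For the meta pair, on average the two forming bonds stand at 39% of their change in bond order at the transition state of the endo meta path, and on average the two forming bonds stand at 39% of their change in bond order at the transition state of the exo meta path.

Does that mean share of the forming bonds go along with the barrier here?

Among the four paths, in every pair that differs in both, the lower barrier in electronic energy above the separated molecules at ωB97M-V/def2-TZVP//B3LYP-D3(BJ)/def2-SVP in the gas phase goes with the smaller mean share of their change in bond order that the two forming bonds have made at the transition state; in one further pair the barrier differs though that share does not.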